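The forecaster thought first of a ring closure in a single act. The drawn structures say this much: partner A is `C/[CH:9]=[CH:5]/[CH:3]=[CH:6]/C#N`, which bears C3, C5, C6 and C9, and partner B is `N#C/[CH:7]=[CH:8]/Cl`, which bears C7 and C8. The chain of partner A runs from C9 through C5 and C3 to C6; C9 bears a methyl group and C6 a cyano group. In partner B, C7 bears a cyano group and C8 a chlorine atom. C9-C7 forms and C6-C8 forms, and the product is a six-membered ring with a double bond between C5 and C3. The path considered is the exo one.

How high should the barrier be? The forecaster reasoned that the cyano group on C6 would drain the chain of partner A of electron density. It thought that only the methyl group on C9 would push the other way. Two electron-poor molecules were expected to meet reluctantly, and the forecaster argued that bringing two free molecules into one would cost further free energy.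

What of the two new bonds? The forecaster expected them to be unequal. C9 was mistakenly thought to be the nucleophilic end of the chain (the cyano group on C6 makes C9 the electrophilic end), and C7 was expected to take up developing charge well. The forecaster concluded that C9-C7 should be the shorter contact at the saddle point. On the same mistaken view of the chain, it reasoned that C6 and C8 would both be poor in electrons, so that C6-C8 should stay the longer one, though C6 is probably the chain's more electron-rich end.

Where on the path should the saddle point lie? The forecaster judged that a demanding climb with both bonds partly made but still long would mean a central transition state.

Now the optimised saddle point, in which the reacting atoms form a ring of six. It carries a single imaginary frequency of 509i cm-1, and along the path the bonds change in one stage. The methyl end comes first: the geometry has C9-C7 at 2.27 Å at the transition state. On this contact, the forecast of 2.18 Å for C9-C7 came out 0.09 Å too short, which counts as a hit.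

At the other end of the chain the structure shows C6-C8 at 2.18 Å. The forecast of 2.35 Å for C6-C8 came out 0.17 Å too long. Set side by side, C9-C7 at the transition state, 2.27 Å, is longer than C6-C8, 2.18 Å. The forecast that C9-C7 would be the shorter contact does not hold.

How far have the bonds come? A word on the measures: the charges are IAO charges and the bond orders are of Wiberg's kind, in the IAO basis, at B3LYP-D3(BJ)/def2-SVP. By these measures C9-C7 has made 36% of its change in bond order at the transition state, and C6-C8 has made 40% of its change in bond order. The bond of partner B appears as C7-C8 with a bond order of 1.39, and the middle bond of partner A as C5-C3 with a bond order of 1.44. The change as a whole has a synchronicity of 0.95 at the transition state. As to the place of the saddle point on the path, the blind forecast that the transition state would be central does not hold: the saddle point is early.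

Does charge pass between the two molecules? In the calculation partner A has given up 0.09 e of charge at the transition state. The frontier orbitals can be set beside this: the gap from the HOMO of partner B to the LUMO of partner A at B3LYP-D3(BJ)/def2-SVP, 5.6 eV, is larger than the gap from the HOMO of partner A to the LUMO of partner B at B3LYP-D3(BJ)/def2-SVP, 4.8 eV.

What remains is the height of the climb. For the energies, barriers are counted from the separated molecules; unless something else is named they are given in free energy (low modes after Grimme, 1 M), in the gas phase, at ωB97M-V/def2-TZVP//B3LYP-D3(BJ)/def2-SVP. Splitting the electronic part into its terms, the 21.5 kcal/mol of electronic energy to distort partner A, the 13.2 kcal/mol of electronic energy to distort partner B and the electronic interaction energy of -19.5 kcal/mol between them add up to the barrier of 15.2 kcal/mol in electronic energy above the separated molecules at B3LYP-D3(BJ)/def2-SVP in the gas phase. The ring closure itself has a reaction energy in free energy (low modes after Grimme, 1 M) between the separate, relaxed molecules of the two sides at ωB97M-V/def2-TZVP//B3LYP-D3(BJ)/def2-SVP in the gas phase that comes to -22.9 kcal/mol. The calculation arrives at a barrier in free energy (low modes after Grimme, 1 M) above the separated molecules at ωB97M-V/def2-TZVP//B3LYP-D3(BJ)/def2-SVP in the gas phase that comes to 34.5 kcal/mol. Against that figure, the blind forecast of 32.0 kcal/mol for the barrier in free energy (low modes after Grimme, 1 M) above the separated molecules at ωB97M-V/def2-TZVP//B3LYP-D3(BJ)/def2-SVP in the gas phase came out 2.5 kcal/mol too low.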